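`C[C:8](C)=[N+:6]=[N-:1].C[C:2](C)=[CH2:7]>>C[C:8]1(C)[N:6]=[N:1][CH2:7][C:2]1(C)C`

`C[C:8](C)=[N+:6]=[N-:1].CO[C:2](C)=[CH2:7]>>CO[C@:2]1(C)[C:8](C)(C)[N:6]=[N:1][CH2:7]1`

Taken from left to right as drawn, the one reaction is a 1,3-dipolar cycloaddition of a diazo compound to an alkene and so is the other.

A methoxy group in place of one methyl group on C2 is the single change from the methyl member to the methoxy member. On the left-hand side of each reaction stand two separate molecules. One is the diazo compound: C8 carries two methyl groups and is doubly bonded to N6, which is doubly bonded to the end nitrogen N1, with the plus charge on N6 and the minus charge on N1. The other is the alkene, with C2 doubly bonded to the methylene end C7. On the right-hand side of each reaction stands one neutral molecule with a ring of five atoms: C8, N6, N1, C7 and C2. Two bonds form, C8-C2 and N1-C7, and they close that ring. C8-N6 drops to a single bond, and C2-C7 drops to a single bond. The formal charges on N6 and N1 are gone. The changed group sits directly on C2, one of the atoms whose bonds change, on both sides: on the left on an alkene carbon, on the right on a ring carbon bonded to C8 and C7. In the methoxy member its oxygen is the atom bonded to C2.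

Reaction energies are ranked with their signs, the more negative being the lower, and not ranked at 1.0 kcal/mol or less apart; the four numbers rest on the structures optimised at B3LYP-D3(BJ)/def2-SVP; neither the kind of energy nor the medium changes: each number is an electronic reaction energy in the gas phase; both reaction energies are defined alike: the difference between the separate, relaxed molecules of the two sides, with the left-hand side subtracted.

The methyl member has a reaction energy of -21.7 kcal/mol at B3LYP/def2-SVP, the methoxy member one of -16.3 kcal/mol; the methyl member's reaction energy is the lower of the two, by 5.4 kcal/mol.

Taken at B3LYP-D3(BJ)/def2-SVP, the reaction energy is -31.2 kcal/mol in the methyl member's case and -26.4 kcal/mol in the methoxy member's: the methyl member is lower in reaction energy by 4.8 kcal/mol.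

The difference, the methoxy member's reaction energy less the methyl member's, is itself a reaction energy: that of a formal exchange, the methoxy member's reaction run forwards and the methyl member's run backwards.

The methyl member's reaction energy shifts by -9.5 kcal/mol between B3LYP/def2-SVP and B3LYP-D3(BJ)/def2-SVP; the methoxy member's shifts by -10.1 kcal/mol; the difference was +5.4 kcal/mol and becomes +4.8 kcal/mol: a change of 0.6 kcal/mol.

The count for this class covers 132 pairs built from 150 reactions: a pair's difference changes by a median of 0.5 kcal/mol, against 6.6 kcal/mol for a reaction energy alone, both as sizes; in eight pairs out of ten the change is 1.1 kcal/mol or less; a lower member is named at B3LYP/def2-SVP in 91 pairs; at B3LYP-D3(BJ)/def2-SVP that member stays lower in 80, gives way in none, and the call is too close in 11; that count includes this pair.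

For a pair of the class that was not counted, no correction is applied: the difference at B3LYP/def2-SVP is taken over at B3LYP-D3(BJ)/def2-SVP, and eight times out of ten that misses by 1.1 kcal/mol or less; of the 91 ranked pairs the ranking survives in 80; for a single reaction energy the median shift is 6.6 kcal/mol, two times the difference's 0.5 kcal/mol or more; the 1.1 kcal/mol reflects how the differences scatter, not how accurate either level is.

This pair's own difference changes by 0.6 kcal/mol between the two settings, within the rule's 1.1 kcal/mol; the ranking is the same both times: the methyl member lies lower at B3LYP/def2-SVP and at B3LYP-D3(BJ)/def2-SVP.

How often such an estimate holds was counted on some computed cases of the class; for further cases it may hold less often.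

On the same geometries the more reliable ωB97M-V/def2-TZVP gives reaction energies of -39.2 kcal/mol for the methyl member and -34.1 kcal/mol for the methoxy member.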